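`O=[C:3]([N:7]=[N+:2]=[N-:9])[c:6]1ccccc1Cl`

One bond has to form and two have to break: C6-N7 forms, while C6-C3 and N7-N2 break. Look at the starting material, `[N-:9]=[N+:2]=[N:7][C:3](=O)[c:6]1ccccc1Cl`, an acyl azide on a benzene ring. The ring carbon C6 holds the carbonyl carbon C3, and C3 carries the azide chain, which runs N7, N2, N9. Chlorine stands on the ring carbon next to C6, and none of its bonds is on the list of those that change.

Now the products. The pair N2 and N9 leaves as `[N:9]#[N:2]`, and N2-N9 ends as the triple bond of that small molecule. What remains is `O=[C:3]=[N:7][c:6]1ccccc1Cl`, where the ring sits on N7 and C3-N7 rises to a double bond. In plain terms, the aryl group moves from carbon to nitrogen as the nitrogen molecule goes.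

For a chemist planning this reaction, two questions stand open. Where along the path does the transition state lie? And does the azide chain come apart ahead of the ring's move, or do these changes run together?

Some ground rules for the numbers come next. Throughout, barriers are counted from the minimum at the reactant end of the path; unless something else is named they are given in electronic energy, in the gas phase, at B3LYP-D3(BJ)/def2-SVP. The bond orders are of Wiberg's kind, in the IAO basis.

Three distances carry the story: the gap C6-N7 and the two bonds C6-C3 and N7-N2. Take them at a point close to the reactant end. In the calculation, at 3% of the stretch of the path in which the bonds change the electronic energy at B3LYP-D3(BJ)/def2-SVP in the gas phase is 14.1 kcal/mol above the minimum at the reactant end of the path, with C6-N7 at 2.33 Å (bond order 0.02), C6-C3 at 1.52 Å (0.93), N7-N2 at 1.38 Å (1.27).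

From there, the thing to look for is the top of the climb. The transition state comes at 22% of the stretch of the path in which the bonds change, and judged by how far the bond changes have come, the transition state is early. The climb comes out as a 35.8 kcal/mol barrier in electronic energy above the minimum at the reactant end of the path at B3LYP-D3(BJ)/def2-SVP in the gas phase. Beside it stands a 26.4 kcal/mol barrier in electronic energy above the minimum at the reactant end of the path at ωB97M-V/def2-TZVP//B3LYP-D3(BJ)/def2-SVP in the gas phase.

Now the question of sequence, which matters for how we picture the nitrogen leaving. Along the path C6-N7 lags behind N7-N2, and along the path N7-N2 changes before C6-C3. Even so, along the path the bonds change in one stage.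

Each bond can also be pinned to its own place on the path, starting with the azide chain. N7-N2 is half changed at 16% of the stretch of the path in which the bonds change. For the two bonds at the ring carbon, C6-N7 is half changed at 43% of that stretch, and C6-C3 is half changed at 44% of that stretch.

Then go on to the product end and check the same three distances once more, with the ring carbon now in its new surroundings. On the computed path, at 98% of the stretch of the path in which the bonds change the electronic energy at B3LYP-D3(BJ)/def2-SVP in the gas phase is 34.8 kcal/mol below the minimum at the reactant end of the path, with C6-N7 at 1.43 Å (bond order 0.97), C6-C3 at 2.14 Å (0.05), N7-N2 at 2.71 Å (0.01).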